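We begin at the far end of the drawing: `[H]/N=C(\N)c1ccc2cc([C@@H]3C[C@@H]3c3ccc4c(c3)[C:1]([C@H:8]3[CH2:2][CH2:7][C@@H:6]([C:3](C)(C)C)[CH2:4][CH2:5]3)=NCC4)ccc2c1`. We put the marker on the amidine, walk along the naphthalene that carries it, and cross the cyclopropane to the benzene ring of the dihydroisoquinoline. That benzene ring is fused to a ring holding the imine nitrogen and a pair of methylene groups, and the imine carbon C1 leads us out to C8 of the cyclohexane. Across that ring from C8 sits C6, which bears a tertiary butyl group through its central carbon C3. We trace the moving part as C6-C7-C2-C8-C5-C4, and C4 closes back onto C6. No bond forms or breaks: this is a cyclohexane ring passing out of its chair. Now we fix on the board where the ring's substituents point. The chair is the one in which C3 on C6 is equatorial and C1 on C8 is axial. The path starts from this chair, which need not be the lower one. Structures and energies were taken from OrbMol v2 (a neural network potential). Before we read any energy, we set down the forecast made from the drawing and the motion alone.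

The forecaster took the butyl group on C6 as the anchor of the start chair, which left the flat, trigonal C1 pointing axial on C8. The fused unit on C1 then sat over the cyclohexane and pressed on axial hydrogens across its face, yet it could turn its plane away, and that strain was judged mild next to the penalty of a tetrahedral group. The twist-boat of the unsubstituted ring served as the yardstick, and here it seemed to let both substituents lie roughly equatorial, so the end point was placed below the parent value. The full axial penalty was not credited, because attractive contact between the aromatic unit and the ring was partly lost as well. The barrier was thought to feel only part of that relief, since the top still carried eclipsing torsions, though moving the bonds around C8 eased the crowding early. The substituted carbons added some torsional cost, and the estimate came out a little below the parent barrier. The amidine, cyclopropane and naphthalene portions were taken as spectators.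

Now we take the marker to the calculation and follow the path from its start. From the chair the ring goes over to a twist-boat, and the total pucker of the ring goes from 0.57 Å in the chair to 0.60 Å at the top and to 0.79 Å in the twist-boat. Gas-phase electronic energy is meant, counted from the first minimum. The path crosses a saddle point 9.8 kcal/mol above the start. The path started from one starting conformer. The guess of 9.5 kcal/mol for the barrier proved 0.3 kcal/mol too low. The potential aims to copy ωB97M-V with def2-TZVPD. The end lies 4.9 kcal/mol above the start, leaving a barrier of 4.9 kcal/mol for the way back. For end minus start the forecast stood at 4.5 kcal/mol, 0.4 kcal/mol too low. We close the board with one boundary on this path. This is the first leg of a ring inversion; the way on to the other chair was not computed.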